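What barrier does this step have in two kinds of calculation, and what do I allow for on a next step of its kind?

Start from the drawing and the groups at its reacting atoms: `N#C[C:4]([CH:2]=[CH2:6])=[CH2:8].C=C[CH:1]=[O:9]>>C=C[C@@H:1]1[CH2:6][CH:2]=[C:4](C#N)[CH2:8][O:9]1`. The step drawn here, read from left to right, is a hetero-Diels-Alder reaction of a diene with a heterodienophile.

In the diene `[CH2:6]=[CH:2][C:4](=[CH2:8])C#N` the four reacting carbons run C8, C4, C2, C6. C8 and C6 are the two methylene ends. C4 is an inner carbon and carries the cyano group; C2, the other inner carbon, carries one hydrogen. The double bonds of this molecule are C4-C8 and C6-C2, joined by the single bond C2-C4. The partner `C=C[CH:1]=[O:9]` is an aldehyde: its carbon C1 carries one hydrogen and a vinyl group, and its oxygen O9 is double-bonded to C1. The vinyl group stands directly on that reacting carbon, and its own double bond is drawn unchanged on both sides of the reaction, as is the cyano group.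

Now the bonds. Two bonds form: C6-C1 joins one methylene end of the diene to the aldehyde carbon, and C8-O9 joins the other methylene end, the one on the cyano-bearing carbon, to the oxygen. C4-C8 drops to a single bond, C6-C2 drops to a single bond, and C1-O9 drops to a single bond. C2-C4 rises to a double bond. The product `C=C[C@@H:1]1[CH2:6][CH:2]=[C:4](C#N)[CH2:8][O:9]1` holds a new six-membered ring of five carbons and one oxygen, and C1 is now a stereocentre, bearing the vinyl group, one hydrogen, O9 and C6.

Barriers from the separated molecules, in electronic energy, in the gas phase, on geometries optimised at B3LYP-D3(BJ)/def2-SVP. From B3LYP-D3(BJ)/def2-SVP to B3LYP-D3(BJ)/def2-TZVP this step's barrier goes from 21.3 kcal/mol to 24.6 kcal/mol: by +3.3 kcal/mol. That move has a median of +3.9 kcal/mol in its class (638 steps computed alike) and runs from +3.0 kcal/mol to +4.9 kcal/mol in eight of ten: this step lies inside that span. A next step of this class computed alike: its barrier at B3LYP-D3(BJ)/def2-SVP plus the class's median, give or take 1.0 kcal/mol, is what to expect at B3LYP-D3(BJ)/def2-TZVP: it held in eight of ten or more of these steps. For this step the sum is 25.2 kcal/mol and the barrier at B3LYP-D3(BJ)/def2-TZVP 24.6 kcal/mol: 0.6 kcal/mol apart, within the allowance.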